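The forecaster reasoned that the carboxyl carbon must travel from one end of a three-carbon chain to the other. That much can be read from the drawn reaction, `[H]/[N:5]=[C:9](\[C:2](=O)O)[CH:6]=[C:7](N)N>>N[C:7](N)([C:2](=O)O)[CH:6]=[C:9]=[NH:5]`. In the reactant `[H]/[N:5]=[C:9](/[CH:6]=[C:7](N)N)[C:2](=O)O` the carbon C2 of the acid group is bonded to C9, which also carries the imine nitrogen N5. C6 lies between C9 and C7, and C7 bears two amino groups. In the product `[NH:5]=[C:9]=[CH:6][C:7](N)(N)[C:2](=O)O` the acid group stands on C7. The bond C2-C7 forms and the bond C2-C9 breaks.

What would somebody say about the energy from this alone? The forecaster thought that the amino groups feed electron density along the chain toward the imine nitrogen, and it reasoned that this conjugation would be gone in the product. The forecaster argued that the cumulated unit left at N5, C9 and C6 should cost energy as well, so the step should run against the energy. From that it inferred a late transition state, and it expected the new bond to C7 to be further made than the old bond to C9 was kept. For the lengths, the forecaster pictured the forming contact as the shorter one and expected the breaking contact to be stretched beyond it. On the barrier, the forecaster assumed that the carboxyl carbon could accept density from the amino-bearing end, which should ease the shift. It thought that bridging a three-carbon fragment with a single carbon would still be costly, and it expected the cost of the product to add to that.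

What has to be known before any of this can be weighed? To begin with, the geometry of the saddle point. Of the five labelled atoms, four form a ring there, and a bond that changes only in its computed order, N5-C9, lies outside that ring. The old bond starts from a C2-C9 distance of 1.52 Å at the reactant end of the path. The optimised saddle point has a C2-C9 distance of 2.08 Å at the transition state. The forecast of 2.20 Å for C2-C9 was 0.12 Å too long, which counts as a hit. How close has C2 come to its new partner? The same structure shows a C2-C7 distance of 2.23 Å. For this contact, the forecast of 2.02 Å for C2-C7 was 0.21 Å too short. The guess that the forming contact would be the shorter one does not hold. The bond that results has a C2-C7 distance of 1.56 Å at the product end of the path.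

Is this point really the one that carries the migration? The vibrational analysis yields a single imaginary frequency of 603i cm-1, and of the stretching of the two forming and breaking bonds in the imaginary mode, C2-C9 makes up 61%.

Lengths alone do not say how much bonding is left, and a second measure is needed. A word on terms: by bond order is meant the Wiberg bond order in the IAO basis, by charge the IAO charge, at B3LYP-D3(BJ)/def2-SVP. On that measure, C2-C9 has made 64% of its change in bond order at the transition state, while C2-C7 has made 29% of its change in bond order. The chain itself shows a C9-C6 bond order of 1.61 and a C7-C6 bond order of 1.03. And the two migrating bonds as a pair? Here the two forming and breaking bonds have made 46% of their change in bond order on average. On the position of the saddle point, the blind forecast that the transition state would be late does not hold: this is a central transition state.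

The energies remain, and they need a convention. Throughout, the level is ωB97M-V/def2-TZVP//B3LYP-D3(BJ)/def2-SVP in the gas phase and the energies are given in electronic energy, unless something else is named; a barrier is counted from the minimum at the reactant end of the path. How much does the product cost? The calculation finds a reaction energy of 21.8 kcal/mol in electronic energy between the minima at the two ends of the path at ωB97M-V/def2-TZVP//B3LYP-D3(BJ)/def2-SVP in the gas phase. How high is the saddle point? The climb comes out as a barrier of 70.6 kcal/mol in electronic energy above the minimum at the reactant end of the path at ωB97M-V/def2-TZVP//B3LYP-D3(BJ)/def2-SVP in the gas phase. Set against this value, the blind forecast of 45.0 kcal/mol for the barrier in electronic energy above the minimum at the reactant end of the path at ωB97M-V/def2-TZVP//B3LYP-D3(BJ)/def2-SVP in the gas phase was 25.6 kcal/mol too low.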